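At the reactant end of the path no bond has started to change: the alkyne `C#CC(C)(C)c1ccoc1` and the borane `CBC` are each intact. The step as drawn, with labels on the reacting atoms, is `CC(C)(c1ccoc1)[C:1]#[CH:6].C[BH:2]C>>CC(C)(c1ccoc1)[C:1](=[CH2:6])[B:2](C)C`. The step drawn here, read from left to right, is a hydroboration of an alkyne by a free monomeric borane, boron and hydrogen adding to one side over four centres.

The alkyne is terminal. Its triple bond joins C1 and C6; C6 carries one hydrogen, and C1 carries a quaternary carbon. That quaternary carbon bears two methyl groups and a furan ring, so the carbon next to C1 has no hydrogen of its own. The furan ring has five members, four carbons and one oxygen, and it is attached through a carbon that is not a neighbour of the oxygen. The borane is dimethylborane: B2 carries two methyl groups and one hydrogen, H2, which makes three substituents on boron as drawn.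

Three bonds are drawn to change in the step, two forming and one breaking. C1-B2 forms, so boron comes to sit on the alkyne carbon that bears the quaternary carbon. C6-H2 forms, so the hydrogen from boron comes to sit on the terminal carbon. B2-H2 breaks. C1-C6, a triple bond in the alkyne, is drawn as a double bond in the product `C=C(B(C)C)C(C)(C)c1ccoc1`.

In that product C6 is a methylene end: it holds two hydrogens, the former H2 and the one it carried in the alkyne. C1 has no hydrogen at either end of the step; in the product it bears the dimethylboryl group and the quaternary carbon. Boron keeps its two methyl groups and again has three substituents, with C1 in the place of H2. The two methyl groups on the quaternary carbon and the furan ring are drawn alike on both sides of the reaction.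

A bond's progress is the share made of its change in Wiberg bond order from end to end of the path; the energies, electronic, in the gas phase, at B3LYP-D3(BJ)/def2-SVP, count from the complex of the two partners. The step has a barrier of 7.7 kcal/mol and a reaction energy of -45.0 kcal/mol. The saddle point in numbers: C1-B2 1.91 Å (bond order 0.44), C6-H2 1.97 Å (bond order 0.08) and B2-H2 1.24 Å (bond order 0.82). The 92 steps of its class, computed alike, have a median of 28% for how far the three forming and breaking bonds have come at the saddle point, and eight of ten lie between 21% and 34%; here it is 22% on the mean: this step lies at the lower edge of that span, within a point of its end. These steps split at their median reaction energy, -48.9 kcal/mol: the more downhill half has its saddle points at a median of 26%, the other half at 29%: 3 points apart, the more downhill half the less far along, but step by step the tie is weak (a correlation of +0.27 between reaction energy and progress; under +0.50): in this class the two halves do not part clearly; this step is of the less downhill half. The 167 classes computed alike, cut in three by their median reaction energies: in the most downhill third (-107.9 kcal/mol to -35.0 kcal/mol) the classes' saddle points lie at a median of 26%, in the middle third at 39%, in the third at the uphill end (-7.8 kcal/mol to +38.4 kcal/mol) at 51%; this step's class, at -48.9 kcal/mol, is of the first third; for related steps textbooks know this direction, the more downhill the earlier the saddle point, as the Hammond postulate. On a next step of this step's class allow for 7 points to either side of the class's median: eight of ten or more of its steps lie within that.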